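The bonds to be made and broken are named by the labels in `CCC[C:6]#[N+:8][S-:2].C/[CH:5]=[CH:1]\C=O>>CCC[C:6]1=[N:8][S:2][C@@H:1](C=O)[C@H:5]1C`. The step drawn here, read from left to right, is a 1,3-dipolar cycloaddition of a nitrile sulfide to an alkene. Two bonds form, C6-C5 and S2-C1, and no bond breaks outright: C6-N8 drops from a triple to a double bond, and C5-C1 drops to a single bond. One partner, `CCC[C:6]#[N+:8][S-:2]`, has a reacting unit of three atoms in a row. C6 carries a propyl group and is triply bonded to N8; N8 bears a formal positive charge; S2, bonded to N8, bears a formal negative charge and has no other neighbour. The other partner, `C/[CH:5]=[CH:1]\C=O`, is an unsaturated aldehyde with four carbon atoms. C5 and C1 are joined by a double bond and each carries one hydrogen; C5 also bears a methyl group and C1 a formyl group, and these two groups stand cis across the double bond as drawn. The two ends of the three-atom unit each take one alkene carbon: C6 pairs with the methyl-bearing C5, and S2 pairs with the formyl-bearing C1. The product, `CCC[C:6]1=[N:8][S:2][C@@H:1](C=O)[C@H:5]1C`, is a five-membered ring of C6, N8, S2, C1 and C5 and carries no formal charges. In it, C6 bears the propyl group, C1 bears sulfur, hydrogen and the formyl group, and C5 bears C6, hydrogen and the methyl group; C1 and C5 are stereocentres as drawn. In the transition state, the formyl group's C=O is s-cis to the reacting C5-C1 double bond. On geometries from B3LYP-D3(BJ)/def2-SVP throughout: electronic energies in the gas phase, with barriers from the complex of the two partners. Counted from the separated molecules this step's barrier at B3LYP/def2-SVP is 11.2 kcal/mol: the two first bind to a complex 3.1 kcal/mol below them, and it is from that complex that the climb to the saddle point starts; so the barriers here count from it. The depth of the complex is no sharp number here: in a double-zeta basis close partners borrow each other's basis functions, and that lowers both the complex and the transition state by a few kcal/mol against the separated molecules. 14.3 kcal/mol at B3LYP/def2-SVP, 11.8 kcal/mol at B3LYP-D3(BJ)/def2-SVP: this step's barrier moves by -2.5 kcal/mol between the two. The 667 steps of its class computed alike show -2.7 kcal/mol in the median for that change, eight of ten between -3.8 kcal/mol and -1.2 kcal/mol: this step lies inside that span. In eight of ten or more of these steps the class's median, added to the barrier at B3LYP/def2-SVP, gave the barrier at B3LYP-D3(BJ)/def2-SVP to within 1.5 kcal/mol: on a next step of the class computed alike allow for that much. This step's own sum, 11.6 kcal/mol, misses its barrier at B3LYP-D3(BJ)/def2-SVP by 0.2 kcal/mol: within the allowance; with nothing added the two barriers lie 2.5 kcal/mol apart; this step is one of the 667 steps counted.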